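Question: which bonds does this step make and break, and what margin belongs to a further step of its class?

The reactant, `C[S@@:8](=O)[O:4][CH2:2][C:3]#[C:1]c1ccc(C#N)cc1`, has S8 bonded to a methyl group, to an unlabelled oxygen by a double bond and to O4 by a single bond. O4 joins S8 to the methylene carbon C2, C2 is bonded to C3, and C3 shares a triple bond with C1, which bears a benzene ring with a cyano group para to C1. The product, `C[S@@:8](=O)(=[O:4])[C:1](c1ccc(C#N)cc1)=[C:3]=[CH2:2]`, has S8 bonded to the methyl group, to two oxygens by double bonds and to C1 by a single bond. C1 there bears the ring, and C3 is double-bonded to both C1 and C2, with C2 as a methylene end. As drawn, from left to right, this step is a [2,3] rearrangement of a propargyl sulfinate to an allenyl sulfone.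

The new bond is C1-S8, between the sulfur atom and the alkyne carbon that bears the ring. The bond that is gone is C2-O4, between the methylene carbon and the oxygen that bridges to sulfur in the reactant. O4-S8 rises to a double bond. C3-C2 rises to a double bond. C1-C3 drops to a double bond. Counting only atoms other than hydrogen, S8 has three neighbours in the reactant and four in the product, and C1 has two neighbours in the reactant and three in the product. S8, O4, C2, C3 and C1 are the reacting atoms, and at the transition state they form a ring of five atoms.

The geometries come from B3LYP-D3(BJ)/def2-SVP and stay the same at both levels; each reaction energy is taken between the reactant and the product, each at its lowest located minimum; the energies are electronic, in the gas phase. For this step the calculation gives a reaction energy of -7.6 kcal/mol at M06-2X/def2-TZVP and of -11.2 kcal/mol at ωB97M-V/def2-TZVP; that is a shift of -3.6 kcal/mol. Within the class, over 78 counted steps, the same change of level shifts the reaction energy by -3.1 kcal/mol in the median, by -3.6 kcal/mol to -2.5 kcal/mol in eight of ten; this step, one of those counted, lies at the lower end of that span. With a further step of this class in hand, take 3.1 kcal/mol off the value at M06-2X/def2-TZVP, and the result estimates its reaction energy at ωB97M-V/def2-TZVP, with a margin of 0.6 kcal/mol, as far as that span reaches from the median; that margin is on the change of level alone. This step by the rule: -7.6 kcal/mol less 3.1 kcal/mol comes to -10.7 kcal/mol; the calculation at ωB97M-V/def2-TZVP has -11.2 kcal/mol; 0.5 kcal/mol apart, inside the margin.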